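`C[Si](C)(C)O[C:2]1=[CH:3][C@@H:8](C)[S:9](=O)(=O)[CH2:1]1>>C[Si](C)(C)O[C:2](/[CH:3]=[CH:8]/C)=[CH2:1].O=[S:9]=O`

`CC(C)(C)[C:2]1=[CH:3][C@H:8](C)[S:9](=O)(=O)[CH2:1]1>>CC(C)(C)[C:2](/[CH:3]=[CH:8]/C)=[CH2:1].O=[S:9]=O`

Taken from left to right as drawn, each of the two reactions is a cheletropic loss of sulfur dioxide from a 3-sulfolene to a diene.

One group is swapped between the two drawings, the one on C2: the trimethylsiloxy member carries a trimethylsiloxy group there, bonded through its oxygen, and the tert-butyl member carries a tert-butyl group, bonded through its central carbon. On the left-hand side of each reaction stands one molecule, a five-membered ring made of S9, C1, C2, C3 and C8. S9 carries two oxygens, C8 carries a methyl group, and the ring's double bond lies between C2 and C3. On the right-hand side stand two molecules, an open-chain diene and sulfur dioxide. Two bonds break, C8-S9 and C1-S9. With them gone, the ring is open and S9 sits in sulfur dioxide with its two oxygens. C8-C3 rises to a double bond, C2-C1 rises to a double bond, and C3-C2 drops to a single bond. On both sides the changed group stands on C2, an atom whose bonds change. C2 has no bond to S9: in the ring, C1 stands between them on one side, C3 and C8 on the other. In the diene, C2 is an inner carbon, next to the methylene end C1.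

A difference of 1.0 kcal/mol or less is too close to call; above that, the lower reaction energy is the more negative or less positive one; either member's reaction energy is a difference between the separate, relaxed molecules of the two sides: right-hand side less left-hand side; the four numbers rest on the structures optimised at B3LYP-D3(BJ)/def2-SVP; only the level changes; the reaction energies stay electronic and in the gas phase.

At B3LYP/def2-SVP, 0.1 kcal/mol is computed as the reaction energy of the trimethylsiloxy member, 5.5 kcal/mol as that of the tert-butyl member: a difference of 5.4 kcal/mol, and the trimethylsiloxy member lies lower.

The trimethylsiloxy member's reaction energy at B3LYP-D3(BJ)/def2-SVP amounts to 8.6 kcal/mol, the tert-butyl member's to 13.5 kcal/mol, so that the trimethylsiloxy member lies 4.9 kcal/mol lower.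

The difference, the tert-butyl member's reaction energy less the trimethylsiloxy member's, is itself a reaction energy: that of a formal exchange, the tert-butyl member's reaction run forwards and the trimethylsiloxy member's run backwards.

Between B3LYP/def2-SVP and B3LYP-D3(BJ)/def2-SVP the shifts in reaction energy are +8.5 kcal/mol for the trimethylsiloxy member, +8.0 kcal/mol for the tert-butyl member; that takes the difference from +5.4 kcal/mol to +4.9 kcal/mol: a change of 0.5 kcal/mol.

For 438 counted pairs from 294 reactions of the class, this change of level shifts a reaction energy by 7.8 kcal/mol and the difference within a pair by 0.4 kcal/mol, median sizes; in eight pairs out of ten the difference changes by at most 1.1 kcal/mol; of 334 pairs with a lower member at B3LYP/def2-SVP, that member is still the lower at B3LYP-D3(BJ)/def2-SVP in 312, the other one in none, and the call is too close in 22; this pair is one of the pairs counted for the class.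

On a further pair from this class, the difference at B3LYP/def2-SVP serves as the estimate at B3LYP-D3(BJ)/def2-SVP, to within 1.1 kcal/mol eight times out of ten; of the 334 ranked pairs the ranking survives in 312; for a single reaction energy the median shift is 7.8 kcal/mol: at least twice a difference's 0.4 kcal/mol; what is measured is the change of level, not the error of either level.

Held against that rule, this pair's difference changes by 0.5 kcal/mol, within the rule's 1.1 kcal/mol; the ranking is the same both times: the trimethylsiloxy member lies lower at B3LYP/def2-SVP and at B3LYP-D3(BJ)/def2-SVP.

How often such an estimate holds was counted on some computed cases of the class; for further cases it may hold less often.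

The reaction energies are better taken from ωB97M-V/def2-TZVP, which on the same geometries gives +16.6 kcal/mol for the trimethylsiloxy member and +21.6 kcal/mol for the tert-butyl member.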